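I start with what is drawn. The reactant is `N[C@@H:8]([OH:4])[O:9][CH:2]=O`. C8 carries four things: an amino group, a hydrogen, the hydroxyl oxygen O4 and the ester oxygen O9. O9 links C8 to the formyl carbon C2, and C2 has its own carbonyl oxygen and a hydrogen. The products are `N[CH:8]=[O:9]` and `O=[CH:2][OH:4]`.

Now the bookkeeping. C2-O4 forms. C2-O9 breaks. C8-O4 breaks. C8-O9 rises to a double bond. The hydroxyl hydrogen stays on O4 on both sides of the arrow. The formyl group moves from one oxygen on C8 to the other, and the molecule splits in two. The reacting atoms C8, O4, C2 and O9 form a ring of four atoms at the transition state.

What would one expect from the structures alone? The forecaster reasoned that the lone pair of the amino group could push into C8 as O4 leaves. The forecaster judged the formyl carbon to be a good electrophile and the hydroxyl oxygen a reasonable nucleophile. It reasoned that O4 would close onto C2 at the start, and that the two cleavages would come only afterwards. From this the forecaster concluded that C2-O4 would change before C8-O4, and that the path would run in two stages through one transition state. The forecaster thought the small ring would cost energy, but that the push from nitrogen and the two carbonyl products would keep the barrier in check. It expected the transition state to be central.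

I walk the path now, and I need my conventions. For bonds, by bond order is meant the Wiberg bond order in the IAO basis. For heights, energies are given in electronic energy at B3LYP-D3(BJ)/def2-SVP in the gas phase, unless something else is named, and a barrier is counted from the minimum at the reactant end of the path.

I stop on the way up and look at the three single bonds of the ring. 26% into the stretch of the path in which the bonds change, the electronic energy at B3LYP-D3(BJ)/def2-SVP in the gas phase stands at 25.1 kcal/mol above the minimum at the reactant end of the path; C2-O4 is 1.96 Å long (bond order 0.21), C2-O9 is 1.46 Å long (0.83), C8-O4 is 1.57 Å long (0.77).

Next I want the top. Where is it? The transition state lies at 48% of the stretch of the path in which the bonds change. I look at the same three bonds at that place: 48% into the stretch of the path in which the bonds change, the electronic energy at B3LYP-D3(BJ)/def2-SVP in the gas phase stands at 37.4 kcal/mol above the minimum at the reactant end of the path; C2-O4 is 1.72 Å long (bond order 0.52), C2-O9 is 1.62 Å long (0.59), C8-O4 is 1.84 Å long (0.43). On the location of the saddle point, the blind forecast that the transition state would be central holds: judged by how far the bond changes have come, the transition state is central.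

Which bond is where along the way? I take them one at a time. C8-O4 reaches half of its change at 45% of the stretch of the path in which the bonds change. C2-O9 reaches half of its change at 51% of that stretch. C2-O4 reaches half of its change at 52% of that stretch. For the two bonds at C2, at the transition state, C2-O9 and C2-O4 are about equally far along. As for the sequence, the blind forecast that C2-O4 would change before C8-O4 along the path has the numbers leaning against it: they put C8-O4 ahead, though not by enough on every measure for a firm call. The forecast that the path would run in two stages does not hold: the path runs in one stage.

How high is the top? The calculation finds a 37.4 kcal/mol barrier in electronic energy above the minimum at the reactant end of the path at B3LYP-D3(BJ)/def2-SVP in the gas phase. On the same geometries, the second level yields a 39.4 kcal/mol barrier in electronic energy above the minimum at the reactant end of the path at ωB97M-V/def2-TZVP//B3LYP-D3(BJ)/def2-SVP in the gas phase. Regarding the height, the blind forecast of 32.0 kcal/mol for the barrier in electronic energy above the minimum at the reactant end of the path at B3LYP-D3(BJ)/def2-SVP in the gas phase lies 5.4 kcal/mol under the calculated value.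

I finish at the product end. What remains between the two fragments? 99% into the stretch of the path in which the bonds change, the electronic energy at B3LYP-D3(BJ)/def2-SVP in the gas phase stands at 2.4 kcal/mol below the minimum at the reactant end of the path; C2-O4 is 1.36 Å long (bond order 1.05), C2-O9 is 2.24 Å long (0.06), C8-O4 is 2.43 Å long (0.02).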